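In `Clc1ccc([C:6]([CH:5]=[C:1]=[O:2])=[O:4])cc1` the carbon C6 carries a chlorophenyl ring and the acyl oxygen O4. Its neighbour C5 bears one hydrogen and is doubly bonded to the ketene carbon C1, which holds O2. In `C[C:9]#[CH:10]` the triple bond joins C9, which carries the methyl group, to C10, which carries only a hydrogen. The reacting ends of the chlorophenyl molecule are O4 and C1, and those of the alkyne are C9 and C10. These ends can pair in two ways. The substituted carbon at ketene carbon path, drawn as `Clc1ccc([C:6]([CH:5]=[C:1]=[O:2])=[O:4])cc1.C[C:9]#[CH:10]>>C[c:9]1[c:1](=[O:2])[cH:5][c:6](-c2ccc(Cl)cc2)[o:4][cH:10]1`, forms C1-C9 and O4-C10. The substituted carbon at acyl oxygen path, drawn as `Clc1ccc([C:6]([CH:5]=[C:1]=[O:2])=[O:4])cc1.C[C:9]#[CH:10]>>C[c:9]1[o:4][c:6](-c2ccc(Cl)cc2)[cH:5][c:1](=[O:2])[cH:10]1`, forms C1-C10 and O4-C9. On both paths C6-C5 gains double-bond character, while O4-C6 and C5-C1 each drop to a single bond and C9-C10 drops from a triple to a double bond. The two products, `Cc1coc(-c2ccc(Cl)cc2)cc1=O` and `Cc1cc(=O)cc(-c2ccc(Cl)cc2)o1`, each hold a six-membered ring with one oxygen in it. The methyl group stands beside the ring carbonyl in the former and beside the ring oxygen in the latter.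

The forecaster reasoned that C1 would act as the electrophile towards the alkyne. It reasoned that this carbon should bond best to the unsubstituted C10, with positive charge then gathering on C9. The forecaster argued that the methyl group would stabilise that charge by donation. The forecaster expected that bonding C1 to C9 would instead leave the charge on the bare terminal carbon C10, with less stabilisation. The forecaster judged that this electronic preference would dominate. The forecaster expected that the substituted carbon at acyl oxygen path would have the lower barrier by a clear margin.

Unless something else is named, an energy here is an electronic energy at ωB97M-V/def2-TZVP on geometries from B3LYP-D3(BJ)/def2-SVP in the gas phase, and a barrier is counted from the separated molecules. The blind forecast that the substituted carbon at acyl oxygen path would have the lower barrier holds: the barrier in electronic energy above the separated molecules at ωB97M-V/def2-TZVP//B3LYP-D3(BJ)/def2-SVP in the gas phase on the substituted carbon at acyl oxygen path, 19.7 kcal/mol, is lower than that on the substituted carbon at ketene carbon path, 24.5 kcal/mol. On the size of the gap, the blind forecast of 4.0 kcal/mol for the gap by which the substituted carbon at acyl oxygen path would lie below the other, both barriers taken in electronic energy above the separated molecules at ωB97M-V/def2-TZVP//B3LYP-D3(BJ)/def2-SVP in the gas phase, came out 0.8 kcal/mol too small, which counts as a hit.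

The saddle points of the two paths come next. By bond order is meant the Wiberg bond order in the IAO basis, by charge the IAO charge, at B3LYP-D3(BJ)/def2-SVP. The transition state is early in both paths, and the two paths are about the same in the mean share of their change in bond order that the two forming bonds have made and the charge on C1, all at the transition state. The substituted carbon at acyl oxygen path is favoured over the substituted carbon at ketene carbon path, of the paths computed: the barrier in electronic energy above the separated molecules at ωB97M-V/def2-TZVP//B3LYP-D3(BJ)/def2-SVP in the gas phase of the substituted carbon at acyl oxygen path lies 4.8 kcal/mol below that of the substituted carbon at ketene carbon path.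

Synchronicity is the first point of difference between the two saddle points. The synchronicity at the transition state of the substituted carbon at ketene carbon path, 0.69, is larger than that at the transition state of the substituted carbon at acyl oxygen path, 0.45. On the path that forms C1-C10 and O4-C9, at the transition state of the substituted carbon at acyl oxygen path, C1-C10 is further along than O4-C9.

Charges on the reacting atoms are the next point of difference. The charge on O4 at the transition state of the substituted carbon at acyl oxygen path, -0.48 e, is more negative than that at the transition state of the substituted carbon at ketene carbon path, -0.45 e. On the alkyne carbons, the substituted carbon at ketene carbon path shows -0.07 e on C9 at the transition state of the substituted carbon at ketene carbon path and -0.06 e on C10. The substituted carbon at acyl oxygen path shows 0.16 e on C9 at the transition state of the substituted carbon at acyl oxygen path and -0.26 e on C10.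

The two sides of the reaction can also be compared directly. The reaction energy in electronic energy between the separate, relaxed molecules of the two sides at ωB97M-V/def2-TZVP//B3LYP-D3(BJ)/def2-SVP in the gas phase on the substituted carbon at acyl oxygen path, -57.3 kcal/mol, is lower than that on the substituted carbon at ketene carbon path, -55.3 kcal/mol. One more pair of barriers remains. The barrier in electronic energy above the separated molecules at B3LYP-D3(BJ)/def2-SVP in the gas phase on the substituted carbon at acyl oxygen path, 12.0 kcal/mol, is lower than that on the substituted carbon at ketene carbon path, 16.3 kcal/mol.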